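`CO[C:5](=[CH2:2])[CH2:3][O:9][S@:7](=O)C(C)(C)C`

Let me start with the bonds in question: C2-S7 has to be made and C3-O9 has to be broken, in this step: `CO[C:5](=[CH2:2])[CH2:3][O:9][S@:7](=O)C(C)(C)C>>CO[C:5]([CH2:2][S:7](=O)(C(C)(C)C)=[O:9])=[CH2:3]`.

What do you see on the left? S7 carries a tert-butyl group and an oxygen of its own, and it is tied through O9 to C3. C3 is a methylene carbon joined to C5, C5 carries the methoxy group, and C5 is doubly bonded to the methylene end C2. And on the right? S7 now sits on C2, O9 is bonded to sulfur alone, and the double bond lies between C5 and C3. So C5-C3 rises to a double bond, C2-C5 drops to a single bond, and O9-S7 gains double-bond character. The step drawn here, read from left to right, is a [2,3] rearrangement of an allyl sulfinate to an allyl sulfone. At the saddle point the reacting atoms form a ring of five atoms.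

The saddle point and the minima on both sides were optimised at B3LYP-D3(BJ)/def2-SVP, and each further level you meet today is a single point on those geometries. Two questions are open, then. How high is the barrier of this step, and how far does that number differ from level to level? And where does the product lie relative to the reactant at each of them? The setting, unless another is named: electronic energy, B3LYP-D3(BJ)/def2-SVP, the gas phase, with a barrier measured from the reactant at its lowest located minimum.

Take the shifts one at a time. Start with the dispersion term taken away, on the same basis set: with B3LYP-D3(BJ)/def2-SVP as the reference, B3LYP/def2-SVP//B3LYP-D3(BJ)/def2-SVP gives a barrier, counted from the reactant at its lowest located minimum, that is 2.0 kcal/mol higher, in electronic energy in the gas phase. Now a change of basis set alone: with B3LYP-D3(BJ)/def2-SVP as the reference, B3LYP-D3(BJ)/6-31G(d)//B3LYP-D3(BJ)/def2-SVP gives a barrier, counted from the reactant at its lowest located minimum, that is 1.8 kcal/mol lower, in electronic energy in the gas phase. Next, a change of functional on the same basis set: with B3LYP-D3(BJ)/def2-SVP as the reference, PBE0-D3(BJ)/def2-SVP//B3LYP-D3(BJ)/def2-SVP gives a barrier, counted from the reactant at its lowest located minimum, that is 2.7 kcal/mol higher, in electronic energy in the gas phase. And then a level that differs in both functional and basis set: with B3LYP-D3(BJ)/def2-SVP as the reference, ωB97X-D/6-311+G(d,p)//B3LYP-D3(BJ)/def2-SVP gives a barrier, counted from the reactant at its lowest located minimum, that is 4.9 kcal/mol higher, in electronic energy in the gas phase.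

Those are the differences, so what are the barriers themselves? Keeping the structures of the saddle point and of the minima on both sides as B3LYP-D3(BJ)/def2-SVP gave them, the barrier in electronic energy above the reactant at its lowest located minimum in the gas phase is 36.8 kcal/mol at B3LYP-D3(BJ)/def2-SVP, 38.8 kcal/mol at B3LYP/def2-SVP, 35.0 kcal/mol at B3LYP-D3(BJ)/6-31G(d), 39.5 kcal/mol at PBE0-D3(BJ)/def2-SVP and 41.7 kcal/mol at ωB97X-D/6-311+G(d,p).

Now the reaction energies, taken in the same order of levels. For the two structures at the ends of the drawing, the calculation gives a reaction energy that comes to 1.5 kcal/mol in electronic energy between the reactant and the product, each at its lowest located minimum at B3LYP-D3(BJ)/def2-SVP in the gas phase. Next comes a reaction energy that comes to 4.7 kcal/mol in electronic energy between the reactant and the product, each at its lowest located minimum at B3LYP/def2-SVP//B3LYP-D3(BJ)/def2-SVP in the gas phase. The change of basis set brings a reaction energy that comes to -2.5 kcal/mol in electronic energy between the reactant and the product, each at its lowest located minimum at B3LYP-D3(BJ)/6-31G(d)//B3LYP-D3(BJ)/def2-SVP in the gas phase. The change of functional brings a reaction energy that comes to -2.1 kcal/mol in electronic energy between the reactant and the product, each at its lowest located minimum at PBE0-D3(BJ)/def2-SVP//B3LYP-D3(BJ)/def2-SVP in the gas phase. The series closes with a reaction energy that comes to -4.2 kcal/mol in electronic energy between the reactant and the product, each at its lowest located minimum at ωB97X-D/6-311+G(d,p)//B3LYP-D3(BJ)/def2-SVP in the gas phase. Outside that comparison, ωB97M-V/def2-TZVP, which benchmarks usually find more accurate, gives this step a reaction energy of -11.8 kcal/mol on the same geometries. ωB97M-V/def2-TZVP also gives this step a barrier of 40.2 kcal/mol, though there it is not clearly the better level.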